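What the forecaster had to work with: the drawn reaction and the list of bonds that change, and not one computed number. Here is the drawing: `[CH:3]#[N+:7][O-:4].O=C1C=C(Br)C(=O)[CH:5]=[CH:2]1>>O=C1C=C(Br)C(=O)[C@H:5]2[O:4][N:7]=[CH:3][C@@H:2]12`. The step drawn here, read from left to right, is a 1,3-dipolar cycloaddition of a nitrile oxide to an alkene. Partner A is `[CH:3]#[N+:7][O-:4]`, which bears C3, O4 and N7, and partner B is `O=C1[CH:2]=[CH:5]C(=O)C(Br)=C1`, which bears C2 and C5.

Reading the labels: C3 is the terminal carbon of partner A, bonded through N7 to O4, with a formal plus on N7 and a formal minus on O4. In partner B, C2 and C5 are the two ring carbons of one double bond, each joined to a carbonyl carbon, and the bromine sits on the other ring double bond. Two bonds form, C3-C2 and O4-C5. C2-C5 drops to a single bond, and C3-N7 is drawn triple on the left and double on the right. On the product side a five-membered ring shares an edge with the six-membered ring.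

The forecaster reasoned that partner B was a strongly electron-poor alkene. It thought both carbonyls and the bromine pulled electrons out of the ring. It expected the filled orbital of partner A to pair with the empty orbital of partner B, and it judged that pairing favourable for the barrier. Partner A should also be small enough to meet no resistance from its size. From this the forecaster guessed one figure for the barrier, counted from the separated molecules.

For the geometry the forecaster expected two unequal forming bonds. It mistook C3 for the larger and more nucleophilic end of partner A, though in a nitrile oxide the nucleophilic end, with the larger HOMO coefficient, is the oxygen. On that mistaken premise, C3-C2 should be the shorter bond at the saddle point, and O4-C5 should stay the longer one. The forecaster expected an early transition state because it assumed a strongly exothermic reaction and forming bonds still long at the saddle point.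

Now to the calculation. The level is M06-2X/def2-TZVP//B3LYP-D3(BJ)/def2-SVP in the gas phase, the energies are given in electronic energy and a barrier is counted from the separated molecules, unless something else is named. The climb to the saddle point comes out first as a 6.6 kcal/mol barrier at B3LYP-D3(BJ)/def2-SVP in the gas phase, in electronic energy, above the separated molecules. The figure to compare against is a 13.7 kcal/mol barrier at M06-2X/def2-TZVP//B3LYP-D3(BJ)/def2-SVP in the gas phase, in electronic energy, above the separated molecules. The blind forecast of 10.0 kcal/mol for the barrier in electronic energy above the separated molecules at M06-2X/def2-TZVP//B3LYP-D3(BJ)/def2-SVP in the gas phase came out 3.7 kcal/mol too low.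

The energy balance of the whole step is a reaction energy of -37.1 kcal/mol at M06-2X/def2-TZVP//B3LYP-D3(BJ)/def2-SVP in the gas phase, in electronic energy, between the separate, relaxed molecules of the two sides. Along the way from one side to the other, the path runs in one stage.

What does the climb pay for? Each partner has to change shape to reach the saddle point. The electronic distortion energy of partner B at B3LYP-D3(BJ)/def2-SVP in the gas phase, 4.7 kcal/mol, is smaller than that of partner A, 18.2 kcal/mol. Working against that cost is an electronic interaction energy of -16.4 kcal/mol between the two distorted partners at the transition state at B3LYP-D3(BJ)/def2-SVP in the gas phase.

On to the saddle-point geometry, one forming bond at a time. On the carbon side the optimised structure has C3-C2 at 2.12 Å at the transition state. The forecast of 2.20 Å for C3-C2 came out 0.08 Å too long, which counts as a hit. On the oxygen side the same structure has O4-C5 at 2.34 Å. The forecast of 2.42 Å for O4-C5 came out 0.08 Å too long, which counts as a hit. For scale, the finished ring has C3-C2 at 1.52 Å at the product end of the path and O4-C5 at 1.46 Å.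

Bond orders come next. By bond order is meant the Wiberg bond order in the IAO basis, by charge the IAO charge, at B3LYP-D3(BJ)/def2-SVP. The saddle point carries a bond order of 0.34 for C3-C2 at the transition state and a bond order of 0.22 for O4-C5. For bonds already present in the partners, the calculation has a bond order of 2.13 for C3-N7, a bond order of 1.52 for C2-C5 and a bond order of 1.45 for N7-O4. Measured against the two ends of the path, C3-C2 stands at 34% of its change in bond order, and O4-C5 stands at 24% of its change in bond order. On average the two forming bonds stand at 29% of their change in bond order. The blind forecast that the transition state would be early holds: this is an early transition state.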